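`CO[C@:5]12[CH:3]=[CH:7][C@H:6]([C:9](=O)[O:8]1)[C:11](C(F)(F)F)=[CH:1]2>>CO[c:5]1[cH:3][cH:7][cH:6][c:11](C(F)(F)F)[cH:1]1.O=[C:9]=[O:8]`

`CO[C@@:5]12[CH:3]=[CH:7][C@@H:6]([C:9](=O)[O:8]1)[C:11](C)=[CH:1]2>>CO[c:5]1[cH:3][cH:7][cH:6][c:11](C)[cH:1]1.O=[C:9]=[O:8]`

The pair shown is made of two reactions of a single class: each time, from left to right as drawn, a retro-Diels-Alder loss of carbon dioxide from the bicyclic adduct of a 2-pyrone and an alkyne.

One group separates the two structures: the trifluoromethyl member carries a trifluoromethyl group on C11, and the methyl member carries a methyl group there. The left-hand side of each reaction is a single molecule, a bicycle with C5 and C6 as bridgeheads. Three bridges of two atoms join them: C3 and C7, joined by a double bond; C1 and C11, also joined by a double bond; and O8 and C9, with C9 carrying a carbonyl oxygen. C5 bears a methoxy group and C6 a hydrogen. The right-hand side is two molecules: carbon dioxide, made of C9, O8 and the carbonyl oxygen, and a benzene ring made of the other six bridge and bridgehead carbons.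

In both reactions, C6-C9 and C5-O8 break, and no two atoms that were apart on the left are bonded on the right. O8-C9 rises to a double bond. C6-C7, C6-C11, C3-C5 and C5-C1, drawn single on the left, and C7-C3 and C11-C1, drawn double there, are all ring bonds of the benzene ring.

The changed group sits on C11 on both sides. C11 is an end of C6-C11 and C11-C1. It is next to C6, which loses C6-C9, and C1 links it to C5, which loses C5-O8.

Gas phase and electronic energy are common to the four reaction energies; structures are not part of the comparison: reactants and products are those optimised at B3LYP-D3(BJ)/def2-SVP for both levels; one definition serves both members: right-hand side less left-hand side, taken between the separate, relaxed molecules of the two sides; two reaction energies within 1.0 kcal/mol of each other are too close to call; otherwise the more negative one is named as the lower.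

At B3LYP/def2-SVP, -53.4 kcal/mol is computed as the reaction energy of the trifluoromethyl member, -50.6 kcal/mol as that of the methyl member; the difference comes to 2.8 kcal/mol, and the lower value belongs to the trifluoromethyl member.

The reaction energies at B3LYP-D3(BJ)/def2-SVP are -47.6 kcal/mol (the trifluoromethyl member) and -44.8 kcal/mol (the methyl member); the trifluoromethyl member's reaction energy is the lower of the two, by 2.8 kcal/mol.

The difference, the methyl member's reaction energy less the trifluoromethyl member's, is what a formal exchange would cost or give: the methyl member's reaction forwards together with the trifluoromethyl member's backwards.

As the level changes, the trifluoromethyl member's reaction energy shifts by +5.8 kcal/mol, the methyl member's by +5.8 kcal/mol; the difference is +2.8 kcal/mol both times: unchanged to the tenth.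

For 329 counted pairs from 247 reactions of the class, signs aside, the median is 5.8 kcal/mol for a reaction energy's shift and 0.2 kcal/mol for a difference's change, and 0.4 kcal/mol bounds the change in eight pairs out of ten; a lower member can be named at B3LYP/def2-SVP in 251 pairs: at B3LYP-D3(BJ)/def2-SVP the same member is lower in 239, the other in none, and the call is too close in 12; the pairs counted for the class include this pair.

For one more pair from the class, take the difference as it stands at B3LYP/def2-SVP and use that value at B3LYP-D3(BJ)/def2-SVP: eight pairs out of ten stay within 0.4 kcal/mol; of the 251 ranked pairs the ranking survives in 239; for a single reaction energy the median shift is 5.8 kcal/mol: at least twice a difference's 0.2 kcal/mol; the accuracy of either level is not what these counts test.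

In this pair the difference is the same to the tenth at both settings, within the rule's 0.4 kcal/mol; the ranking is the same both times: the trifluoromethyl member lies lower at B3LYP/def2-SVP and at B3LYP-D3(BJ)/def2-SVP.

How often such an estimate holds was counted on some computed cases of the class; for further cases it may hold less often.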